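How high is the barrier of this step, and which number does the word barrier stand for?

In `CC(C)[S@@:7](=[O:5])[S:4][CH2:8]c1cccc(Cl)c1>>CC(C)[S:7][OH:5].Clc1cccc([CH:8]=[S:4])c1`, the sulfur S7 carries an isopropyl group and the oxygen O5 and is joined to S4. S4 is bonded to C8, which bears H8 and a meta-chlorophenyl ring. In the same step, H8-O5 forms, H8-C8 breaks and S4-S7 breaks. C8-S4 rises to a double bond and S7-O5 drops to a single bond. The reacting atoms form a ring of five atoms at the transition state.

As drawn, from left to right, this step is a syn elimination of a thiosulfinate over five centres, giving a thiocarbonyl compound and a sulfenic acid.

The forecaster reasoned that the aryl ring and its chlorine would stabilise charge developing on C8 as H8 departed. It reasoned that the S4-S7 bond should be weak and easier to break than a carbon-sulfur bond. It argued that reaching a ring of five atoms in one concerted motion should still demand energy. The forecaster judged the new carbon-sulfur pi bond to be weak. It expected the fragmentation to be uphill in electronic energy.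

The setting, unless another is named: electronic energy, ωB97M-V/def2-TZVP//B3LYP-D3(BJ)/def2-SVP, the gas phase, with a barrier measured from the reactant at its lowest located minimum.

The calculation gives a barrier that comes to 26.2 kcal/mol in electronic energy above the reactant at its lowest located minimum at ωB97M-V/def2-TZVP//B3LYP-D3(BJ)/def2-SVP in the gas phase. The blind forecast of 28.0 kcal/mol for the barrier in electronic energy above the reactant at its lowest located minimum at ωB97M-V/def2-TZVP//B3LYP-D3(BJ)/def2-SVP in the gas phase proved 1.8 kcal/mol too high, which counts as a hit.

The first step along the kinds of energy brings a barrier that comes to 22.5 kcal/mol in electronic energy with zero-point energy above the reactant at its lowest located minimum at ωB97M-V/def2-TZVP//B3LYP-D3(BJ)/def2-SVP in the gas phase. The enthalpy of activation is the difference in enthalpy between the transition state and the reactant, each taken as electronic energy plus zero-point and thermal energy plus the pressure-volume term. The next kind of energy brings a barrier that comes to 22.3 kcal/mol in enthalpy above the reactant at its lowest located minimum at ωB97M-V/def2-TZVP//B3LYP-D3(BJ)/def2-SVP in the gas phase. On the same comparison, going from electronic energy to enthalpy at B3LYP-D3(BJ)/def2-SVP in the gas phase lowers the barrier, counted from the reactant at its lowest located minimum, by 3.9 kcal/mol.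

Free energy comes next, with a barrier that comes to 22.5 kcal/mol in free energy (harmonic, 1 atm) above the reactant at its lowest located minimum at ωB97M-V/def2-TZVP//B3LYP-D3(BJ)/def2-SVP in the gas phase. Going from electronic energy to free energy (harmonic, 1 atm) at B3LYP-D3(BJ)/def2-SVP in the gas phase lowers the barrier, counted from the reactant at its lowest located minimum, by 3.7 kcal/mol. The treatment of the low modes gives a barrier that comes to 22.6 kcal/mol in free energy (low modes after Grimme, 1 atm) above the reactant at its lowest located minimum at ωB97M-V/def2-TZVP//B3LYP-D3(BJ)/def2-SVP in the gas phase. The standard state comes in with a barrier that comes to 22.5 kcal/mol in free energy (harmonic, 1 M) above the reactant at its lowest located minimum at ωB97M-V/def2-TZVP//B3LYP-D3(BJ)/def2-SVP in the gas phase and a barrier that comes to 22.6 kcal/mol in free energy (low modes after Grimme, 1 M) above the reactant at its lowest located minimum at ωB97M-V/def2-TZVP//B3LYP-D3(BJ)/def2-SVP in the gas phase.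

The starting point of the count can be moved as well. A second zero gives a barrier that comes to 24.2 kcal/mol in electronic energy above the minimum at the reactant end of the path at ωB97M-V/def2-TZVP//B3LYP-D3(BJ)/def2-SVP in the gas phase.

What remains is where the step leads. The path closes with a 14.9 kcal/mol reaction energy in electronic energy between the minima at the two ends of the path at ωB97M-V/def2-TZVP//B3LYP-D3(BJ)/def2-SVP in the gas phase. The step also carries a 4.6 kcal/mol reaction energy in electronic energy between the minima at the two ends of the path at B3LYP-D3(BJ)/def2-SVP in the gas phase. The fragmentation has a 20.8 kcal/mol reaction energy in electronic energy between the separate, relaxed molecules of the two sides at ωB97M-V/def2-TZVP//B3LYP-D3(BJ)/def2-SVP in the gas phase. The blind forecast of 12.0 kcal/mol for the reaction energy in electronic energy between the separate, relaxed molecules of the two sides at ωB97M-V/def2-TZVP//B3LYP-D3(BJ)/def2-SVP in the gas phase proved 8.8 kcal/mol too low.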